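`CC[S:8]([CH2:7][CH3:5])=[N:4]S(=O)(=O)c1ccc(Br)cc1`

On S8 sit two ethyl groups, and S8 is drawn with a double bond to the nitrogen N4. N4 carries a sulfonyl group, whose sulfur bears two oxygens and a benzene ring with a bromine para to that sulfur. Here's the step as drawn: `CC[S:8]([CH2:7][CH3:5])=[N:4]S(=O)(=O)c1ccc(Br)cc1>>[CH2:5]=[CH2:7].CC[S:8][NH:4]S(=O)(=O)c1ccc(Br)cc1`. The step drawn here, read from left to right, is a syn elimination of a sulfilimine over five centres, the nitrogen taking the beta hydrogen, giving an alkene and a sulfenamide.

Note to self on the reactant: the sulfilimine is drawn with no formal charges, on S8 and N4 alike. The labelled ethyl group is the one that reacts. C7 is its methylene carbon, bonded to S8, and C5 is its methyl carbon, with H5 as one of its three hydrogens. H5 passes from C5 to N4: the H5-C5 bond breaks and the H5-N4 bond forms. The C7-S8 bond breaks too. The C5-C7 bond rises to a double bond, and those two carbons leave as ethene, each with two hydrogens. The other product is the sulfenamide. In it, S8 has two neighbours, an ethyl carbon and N4, both joined by single bonds. The sulfur-nitrogen link that was drawn double in the reactant is drawn single here. N4 now has three neighbours: S8, the sulfonyl sulfur and the former H5.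

Every barrier here is an electronic energy at B3LYP-D3(BJ)/def2-SVP; each barrier stands above the reactant at its lowest located minimum; no structure was relaxed in a solvent model: each such model acts on the gas-phase geometries as they are. In the gas phase this step's barrier is 23.4 kcal/mol; in a conductor-like polarizable continuum model of toluene it is 25.6 kcal/mol; that makes a shift of +2.2 kcal/mol. Among the steps counted for the class, 95 in all, the shifts centre on a median of +1.9 kcal/mol, with eight of ten inside +0.7 kcal/mol to +2.5 kcal/mol; this step belongs to those counted and lies within that span. As for a further step of this class, add 1.9 kcal/mol to its barrier in the gas phase to estimate the one in the conductor-like model of toluene; the margin on that is 1.2 kcal/mol, the farthest that the span runs from its median; the margin is as wide as the shift scatters in the class and says nothing of a model's accuracy; at 1.2 kcal/mol the margin is over half of the median's 1.9 kcal/mol: the rule says which way the barrier shifts rather than how far. With this step's own numbers the rule reads 23.4 kcal/mol plus 1.9 kcal/mol, or 25.3 kcal/mol, beside 25.6 kcal/mol computed in the conductor-like model of toluene, a distance of 0.3 kcal/mol, inside the margin; the barrier in the gas phase, left as it is, lies 2.2 kcal/mol from the value computed in the conductor-like model of toluene. With the geometries unchanged, a better level, ωB97M-V/def2-TZVP, gives this step a gas-phase barrier of 35.1 kcal/mol.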